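`[CH2:4]=[CH:1][CH:7]=[CH2:3].C[N:6]=[O:8]>>C[N:6]1[CH2:4][CH:1]=[CH:7][CH2:3][O:8]1`

`CC(=O)O/[CH:4]=[CH:1]/[CH:7]=[CH2:3].C[N:6]=[O:8]>>CC(=O)O[C@H:4]1[CH:1]=[CH:7][CH2:3][O:8][N:6]1C`

Taken from left to right as drawn, the one reaction is a hetero-Diels-Alder reaction of a diene with a heterodienophile and so is the other.

The single change between the two reactions is on C4: one hydrogen there in the hydrogen member is an acetoxy group in the acetoxy member, bound to C4 through an oxygen atom. The left-hand side of each reaction holds two molecules: a diene with the carbon chain C4, C1, C7, C3, and a nitroso partner with a methyl group on N6 and a double bond from N6 to O8. The right-hand side holds one molecule, a ring of six atoms running N6, C4, C1, C7, C3, O8. That ring has two new bonds: C4-N6 forms and C3-O8 forms. No two atoms joined on the left-hand side are parted on the right-hand side. C4-C1 drops to a single bond and C7-C3 drops to a single bond, while C1-C7 rises to a double bond. N6-O8 drops to a single bond. In the acetoxy member, the acetoxy group stands directly on an atom whose bonds change, on both sides. On the left-hand side its carbon C4 is an end of the diene, and on the right-hand side C4 is a ring carbon bonded to N6.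

One definition serves both members: right-hand side less left-hand side, taken between the separate, relaxed molecules of the two sides; lower means further towards the negative; at 1.0 kcal/mol or less apart, two reaction energies are too close to call; the structures of reactants and products were optimised once, at B3LYP-D3(BJ)/def2-SVP, and both levels use them; the reaction energies compared are electronic ones, for the gas phase.

Taken at M06-2X/def2-TZVP, the reaction energy is -36.9 kcal/mol in the hydrogen member's case and -38.7 kcal/mol in the acetoxy member's, so that the acetoxy member lies 1.8 kcal/mol lower.

For the reaction energy at ωB97M-V/def2-TZVP the calculation returns -35.2 kcal/mol for the hydrogen member and -38.2 kcal/mol for the acetoxy member; the acetoxy member's reaction energy is the lower of the two, by 3.0 kcal/mol.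

Subtracting the hydrogen member's reaction energy from the acetoxy member's gives the energy of a formal exchange: the acetoxy member's reaction forwards, the hydrogen member's backwards.

On going from M06-2X/def2-TZVP to ωB97M-V/def2-TZVP the reaction energy of the hydrogen member shifts by +1.7 kcal/mol, the one of the acetoxy member by +0.5 kcal/mol: the difference goes from -1.8 kcal/mol to -3.0 kcal/mol, a change of 1.2 kcal/mol.

In this class, where 527 pairs of 530 reactions are counted, 0.2 kcal/mol is the median size of a difference's change, 0.7 kcal/mol that of a reaction energy's shift; in eight pairs out of ten the change is 0.5 kcal/mol or less; a lower member is named at M06-2X/def2-TZVP in 373 pairs; at ωB97M-V/def2-TZVP that member stays lower in 354, gives way in none, and the call is too close in 19; this pair is part of that count.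

For one more pair from the class, the difference at M06-2X/def2-TZVP is kept as the estimate at ωB97M-V/def2-TZVP, with 0.5 kcal/mol either way covering eight cases out of ten; in 354 of the 373 ranked pairs the lower member stays the same; one reaction energy alone shifts by 0.7 kcal/mol in the median, at least double the 0.2 kcal/mol of a difference; the accuracy of either level is not what these counts test.

This pair's own difference changes by 1.2 kcal/mol between the two settings, outside the rule's 0.5 kcal/mol; the ranking is the same both times: the acetoxy member lies lower at M06-2X/def2-TZVP and at ωB97M-V/def2-TZVP.

How often such an estimate holds was counted on some computed cases of the class; for further cases it may hold less often.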